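`C[S@@+:7]([CH2-:5])[CH2:1][CH3:8]`

Start at S7 and read outward, as you would at the board. S7 carries a formal positive charge and three carbons: a methyl group, the methylene C5 with its formal negative charge, and an ethyl group bound through C1. C8, the end carbon of that ethyl group, holds H8. Here is the step as drawn: `C[S@@+:7]([CH2-:5])[CH2:1][CH3:8]>>C[S:7][CH3:5].[CH2:1]=[CH2:8]`.

The step drawn here, read from left to right, is an alpha',beta elimination of a free sulfonium ylide over five centres, the ylide carbon taking the beta hydrogen, giving an alkene and a sulfide.

What has to change? H8-C5 forms, while H8-C8 and C1-S7 break, and C8-C1 rises to a double bond.

How high should the climb be? The forecaster reasoned that C5 would act as an internal base for H8. It thought that the cationic sulfur next door would leave C5 only a moderate base. The forecaster assumed that the hydrogen on C8 would be weakly acidic. It argued that the charge-separated ylide should be pushed toward two neutral molecules, with bond breaking and forming well synchronized.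

And where should the step end? The forecaster judged the ylide to be a high-energy reactant. It reasoned that the loss of charge, a new carbon-hydrogen bond and a carbon-carbon pi bond should outweigh the lost carbon-sulfur bond, and that the step should run strongly downhill.

Now you need numbers. Energies are given in electronic energy at ωB97M-V/def2-TZVP//B3LYP-D3(BJ)/def2-SVP in the gas phase, unless something else is named, and a barrier is counted from the reactant at its lowest located minimum.

So how high is the saddle point? The calculation arrives at a 19.3 kcal/mol barrier in electronic energy above the reactant at its lowest located minimum at ωB97M-V/def2-TZVP//B3LYP-D3(BJ)/def2-SVP in the gas phase. The blind forecast of 22.0 kcal/mol for the barrier in electronic energy above the reactant at its lowest located minimum at ωB97M-V/def2-TZVP//B3LYP-D3(BJ)/def2-SVP in the gas phase was 2.7 kcal/mol too high.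

From where else can you count? Taken from the end of the path itself, the same saddle point has a 19.3 kcal/mol barrier in electronic energy above the minimum at the reactant end of the path at ωB97M-V/def2-TZVP//B3LYP-D3(BJ)/def2-SVP in the gas phase.

Next, keep the geometries and change the level. With the saddle point and the minima on both sides kept as optimised at B3LYP-D3(BJ)/def2-SVP, the barrier in electronic energy above the reactant at its lowest located minimum in the gas phase comes to 10.4 kcal/mol at B3LYP-D3(BJ)/def2-SVP, 18.3 kcal/mol at M06-2X/def2-TZVP, 18.9 kcal/mol at ωB97X-D/def2-TZVP and 19.3 kcal/mol at ωB97M-V/def2-TZVP. Against the geometry's own level, in electronic energy in the gas phase, the change from B3LYP-D3(BJ)/def2-SVP to M06-2X/def2-TZVP//B3LYP-D3(BJ)/def2-SVP raises the barrier, counted from the reactant at its lowest located minimum, by 7.9 kcal/mol. Likewise, in electronic energy in the gas phase, the change from B3LYP-D3(BJ)/def2-SVP to ωB97X-D/def2-TZVP//B3LYP-D3(BJ)/def2-SVP raises the barrier, counted from the reactant at its lowest located minimum, by 8.5 kcal/mol.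

What does a surrounding continuum do? Here is the first model: going from the gas phase to a conductor-like polarizable continuum model of acetonitrile at B3LYP-D3(BJ)/def2-SVP, in electronic energy, raises the barrier, counted from the reactant at its lowest located minimum, by 1.8 kcal/mol. Then the second: going from the gas phase to the SMD (solvation model based on density) continuum model of acetonitrile at B3LYP-D3(BJ)/def2-SVP, in electronic energy, raises the barrier, counted from the reactant at its lowest located minimum, by 1.9 kcal/mol. Now the other solvent: going from the gas phase to a conductor-like polarizable continuum model of toluene at B3LYP-D3(BJ)/def2-SVP, in electronic energy, moves the barrier, counted from the reactant at its lowest located minimum, by 1.0 kcal/mol, which counts as about the same. Its second model completes the set: going from the gas phase to the SMD (solvation model based on density) continuum model of toluene at B3LYP-D3(BJ)/def2-SVP, in electronic energy, moves the barrier, counted from the reactant at its lowest located minimum, by 0.4 kcal/mol, which counts as about the same.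

Where does the step lead? The path has a reaction energy in electronic energy between the minima at the two ends of the path at B3LYP-D3(BJ)/def2-SVP in the gas phase that comes to -32.6 kcal/mol. It also has a reaction energy in electronic energy between the minima at the two ends of the path at ωB97M-V/def2-TZVP//B3LYP-D3(BJ)/def2-SVP in the gas phase that comes to -28.7 kcal/mol. The products show a reaction energy in electronic energy between the separate, relaxed molecules of the two sides at ωB97M-V/def2-TZVP//B3LYP-D3(BJ)/def2-SVP in the gas phase that comes to -26.4 kcal/mol. The blind forecast of -40.0 kcal/mol for the reaction energy in electronic energy between the separate, relaxed molecules of the two sides at ωB97M-V/def2-TZVP//B3LYP-D3(BJ)/def2-SVP in the gas phase was 13.6 kcal/mol too low.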